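Both reactions start from the same frame, drawn here for the trifluoromethyl member: `CC[N+:1](=[CH2:2])[C-:7](C#N)[C:9](C(F)(F)F)=[O:4]>>CC[N:1]1[CH2:2][O:4][C:9](C(F)(F)F)=[C:7]1C#N`. N1 carries an ethyl group and is double-bonded to the methylene carbon C2. On its other side stands C7, which bears the cyano group. Next to C7 is the carbonyl carbon C9 with its oxygen O4. The acetoxymethyl molecule, `[CH2:2]=[N+:1](CC)[C-:7](C#N)[C:9](=[O:4])COC(C)=O`, has the same atoms in the same places, and only the group on C9 is different: a trifluoromethyl group in one, an acetoxymethyl group in the other.

The product `CC[N:1]1[CH2:2][O:4][C:9](C(F)(F)F)=[C:7]1C#N` is a five-membered ring. Reading the two drawings against each other, C2-O4 forms, N1-C2 drops to a single bond, C9-O4 drops to a single bond and C7-C9 rises to a double bond. C9 keeps its three neighbours, and it stands directly next to O4, the atom that gains the new bond. The varied group is therefore one atom away from that new bond.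

What does swapping the group on C9 do to the barrier? What does the transition state look like at the new bond and at O4? Where does each reaction end?

For the energies, unless something else is named, an energy here is an electronic energy at ωB97M-V/def2-TZVP on geometries from B3LYP-D3(BJ)/def2-SVP in the gas phase and a barrier is counted from the reactant at its lowest located minimum. In the calculation, going from the trifluoromethyl member to the acetoxymethyl member lowers the barrier in electronic energy above the reactant at its lowest located minimum at ωB97M-V/def2-TZVP//B3LYP-D3(BJ)/def2-SVP in the gas phase by 3.7 kcal/mol, from 8.6 kcal/mol to 4.9 kcal/mol.

Now the transition states. By bond order is meant the Wiberg bond order in the IAO basis, by charge the IAO charge, at B3LYP-D3(BJ)/def2-SVP. As for the position along the path, the transition state is early in both members. The new bond, C2-O4, is the one to ask about next. At that point on the path, the two members are about the same in the share of its change in bond order that C2-O4 has made and the charge on C2, all at the transition state.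

That leaves O4, the atom next to the varied group. Here the calculation has a charge of -0.42 e on O4 at the transition state of the trifluoromethyl member, beside a charge of -0.44 e on O4 at the transition state of the acetoxymethyl member.

The step ends at the ring, and the reaction energy in electronic energy between the reactant and the product, each at its lowest located minimum at ωB97M-V/def2-TZVP//B3LYP-D3(BJ)/def2-SVP in the gas phase for the acetoxymethyl member, -9.5 kcal/mol, is lower than that for the trifluoromethyl member, -6.3 kcal/mol. For comparison with the first pair of barriers, the barrier in electronic energy above the reactant at its lowest located minimum at B3LYP-D3(BJ)/def2-SVP in the gas phase for the acetoxymethyl member, 6.3 kcal/mol, is lower than that for the trifluoromethyl member, 10.2 kcal/mol.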